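Consider the addition `C=[CH:1][O:8]C.CC[N:9]=[O:7]>>C=[CH:1][O:7][N:9](CC)[O:8]C`, in which a vinyl ether and a nitroso compound give one molecule. What follows is electronic energy at B3LYP-D3/TZVP in the gas phase wherever nothing else is named, with each barrier counted from the separate reactants, each as the data set optimised it on its own. The saddle point and the energies, at B3LYP-D3/TZVP, come from the RGD1 data set, which assigned the saddle point to this reaction with a trained classifier and reports no path followed from it at a DFT level; ours, on the data set's geometries, are the bond orders and charges, at B3LYP-D3(BJ)/def2-SVP. How high is the barrier, and where between the two sides does the transition state stand?

The solution begins with the drawn structures. In the reactant `C=[CH:1][O:8]C`, C1 is the vinyl carbon that carries the methoxy oxygen O8. In `CC[N:9]=[O:7]`, N9 bears an ethyl group and is drawn with a double bond to O7. In the product `C=[CH:1][O:7][N:9](CC)[O:8]C`, C1 is bonded to O7, and N9 holds both oxygens and the ethyl group. Set side by side, the pictures give the bookkeeping. N9-O8 forms. O7-C1 forms. C1-O8 breaks. N9-O7 drops to a single bond. The methoxy group is exchanged at C1 for the nitroso oxygen and is found on nitrogen, while the vinyl double bond is drawn unchanged. The four reacting atoms C1, O8, N9 and O7 close a ring of four atoms at the saddle point.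

Three questions are then open. What are the distances in that ring? How far has each bond changed there, and how evenly? How high does the saddle point stand?

On the geometry, the calculation gives lengths of 1.65 Å for N9-O8 and 1.81 Å for O7-C1 and 1.72 Å for C1-O8 at the transition state.

For the electronic description, charges are IAO charges and bond orders are Wiberg bond orders in the IAO basis, at B3LYP-D3(BJ)/def2-SVP on the data set's geometries. The calculation gives N9-O8 with a bond order of 0.68 at the transition state, O7-C1 with a bond order of 0.49 and C1-O8 with a bond order of 0.57. The bond between the nitroso atoms appears as N9-O7 with a bond order of 1.18. Expressed as shares of each bond's change, N9-O8 has made 70% of its change in bond order, while O7-C1 has made 47% of its change in bond order. For the breaking bond, C1-O8 has made 48% of its change in bond order. Of the two bonds at C1, the calculation finds that at the transition state, C1-O8 and O7-C1 are about equally far along. Of the two new bonds, at the transition state, O7-C1 is less advanced than N9-O8. How even is the whole? The calculation gives a synchronicity of 0.87 at the transition state, and on average the three forming and breaking bonds stand at 55% of their change in bond order at the transition state. On the position between the two sides, this is a central transition state.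

There remain the energies. For the forward direction the calculation gives a barrier in electronic energy at B3LYP-D3/TZVP in the gas phase (above the separate reactants, each as the data set optimised it on its own) that comes to 71.0 kcal/mol. Between the two sides it gives a reaction energy in electronic energy at B3LYP-D3/TZVP in the gas phase (between the molecules of the two sides, each as the data set optimised it on its own) that comes to 5.9 kcal/mol. For the back reaction it gives a reverse barrier in electronic energy at B3LYP-D3/TZVP in the gas phase (above the product as the data set optimised it on its own) that comes to 65.0 kcal/mol.

The answer: a barrier of 71.0 kcal/mol in electronic energy at B3LYP-D3/TZVP in the gas phase (above the separate reactants, each as the data set optimised it on its own); a central transition state.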